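`CCO[C:5]1=[CH:7][C@@H:8]([SiH3:6])[CH:1]=[CH:4]1`

This case starts from a small ring with two substituents. The ring as drawn has five carbons. The silyl group sits on C8, the one saturated ring carbon, which also carries a hydrogen. C8 is bonded to C1 and C7. C1 is doubly bonded to C4, and C7 is doubly bonded to C5. The ethoxy group sits on C5, which is bonded to neither C8 nor C1.

Written in full, the step is `CCO[C:5]1=[CH:7][C@@H:8]([SiH3:6])[CH:1]=[CH:4]1>>CCO[C:5]1=[CH:4][C@H:1]([SiH3:6])[CH:8]=[CH:7]1`.

The step drawn here, read from left to right, is a [1,5]-sigmatropic shift of a silyl group around a cyclopentadiene ring.

Si6-C8 breaks and Si6-C1 forms. C8-C7 rises to a double bond, and C4-C5 rises to a double bond. C1-C4 drops to a single bond, and C5-C7 drops to a single bond.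

The forecaster reasoned that silicon would bridge two carbons at once through a low-lying empty orbital. It argued that the long and fairly weak bond from silicon to carbon would favour this migration. A transition state with silicon shared between C8 and C1 should then be reached over a low barrier. The forecaster judged the ethoxy group on C5 to be remote from the bond that breaks and the bond that forms. The forecaster pictured one concerted pericyclic event. The breaking of the bond to C8 and the forming of the bond to C1 should then advance together. The transition state should lie midway between the two minima. The path should run in one stage.

The path can now be followed from its reactant end. Barriers are counted from the minimum at the reactant end of the path; unless something else is named they are given in electronic energy, in the gas phase, at B3LYP-D3(BJ)/def2-SVP. Charges are IAO charges and bond orders are Wiberg bond orders in the IAO basis.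

Where does the transition state lie? The transition state comes at 49% of the stretch of the path in which the bonds change.

The bonds to look at here are the two to Si6: at 49% of the stretch of the path in which the bonds change the electronic energy at B3LYP-D3(BJ)/def2-SVP in the gas phase is 14.0 kcal/mol above the minimum at the reactant end of the path, with Si6-C1 at 2.17 Å (bond order 0.43), Si6-C8 at 2.15 Å (0.44). The climb comes out as a 14.0 kcal/mol barrier in electronic energy above the minimum at the reactant end of the path at B3LYP-D3(BJ)/def2-SVP in the gas phase. The same climb appears in the second treatment as a 12.9 kcal/mol barrier in electronic energy above the minimum at the reactant end of the path at ωB97M-V/def2-TZVP//B3LYP-D3(BJ)/def2-SVP in the gas phase.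

The blind forecast of 14.0 kcal/mol for the barrier in electronic energy above the minimum at the reactant end of the path at B3LYP-D3(BJ)/def2-SVP in the gas phase is exactly the calculated value and counts as a hit. On the place of the saddle point, the blind forecast that the transition state would be central holds: judged by how far the bond changes have come, the transition state is central.

Where on the path does each bond to silicon reach its midway mark? Si6-C1 is half changed at 49% of the stretch of the path in which the bonds change, and Si6-C8 is half changed at 49% of that stretch.

The blind forecast that the two bonds would change together along the path is left without a verdict here. As for the form of the profile, the forecast that the path would run in one stage holds: the path has a single stage.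

Next the bond to watch is Si6-C8: at 98% of the stretch of the path in which the bonds change the electronic energy at B3LYP-D3(BJ)/def2-SVP in the gas phase is 1.1 kcal/mol above the minimum at the reactant end of the path, with Si6-C1 at 1.94 Å (bond order 0.79), Si6-C8 at 2.56 Å (0.07).

The point at 98% of that stretch is not the path's end: its energy stands 3.4 kcal/mol above the minimum at the product end of the path. The step has a reaction energy in electronic energy between the minima at the two ends of the path at B3LYP-D3(BJ)/def2-SVP in the gas phase that comes to -2.3 kcal/mol.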